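`COc1c[cH:1][c:4](-[n:9]2[c:3]3c(n[c:8]2[CH3:6])c(NC(C2CC2)C2CC2)nc(C)[n:5]3)[c:7]([CH3:2])c1`

An imidazole ring fused to a pyrimidine ring forms the bicycle, and its nitrogen N9 carries a benzene ring through a single bond to C4: `COc1c[cH:1][c:4](-[n:9]2[c:3]3c(n[c:8]2[CH3:6])c(NC(C2CC2)C2CC2)nc(C)[n:5]3)[c:7]([CH3:2])c1`. The methoxy group stands on the benzene ring opposite C4, while the pyrimidine ring carries a methyl group and an amino nitrogen attached to a carbon with two cyclopropyl rings. The moving part is the bond N9-C4, the sole link between the bicycle and the benzene ring. The step is a turn around the bond linking two aromatic rings, by way of the flat form. Next to the axis, C7 bears a methyl group, C1 bears a hydrogen, C8 bears a methyl group and C3 belongs to a fused ring. OrbMol v2 (a neural network potential) provided the coordinates and energies.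

Working from the drawing alone, the forecaster saw that both neighbours of N9 were occupied and that any flat form had to carry two contacts. The specified passage looked like the kinder pairing, with the C8 methyl meeting H1 and the methyl on C7 leaning towards the fused edge near N5, whereas methyl against methyl seemed far costlier. The imidazole ring splays its substituents outward, which the forecaster took to ease the first contact, and the lone pair on N5 seemed a softer partner than a hydrogen for the second. Widening exocyclic angles, slight buckling of the rings and some conjugation between the nitrogen and the aryl ring promised further relief, and the forecaster settled on a moderate barrier, well short of a locked axis. At the start, the two contacts were judged to push the rings towards a right angle, with a weak attraction between methyl and lone pair holding the twist a little short of it. The methoxy and cyclopropyl-bearing amino groups were dismissed as remote spectators.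

The calculation begins with the geometry about the axis. At the transition state the twist about N9-C4 comes to 0°; it is about 75° in the first minimum and about 75° in the second minimum. The guess for the twist at the start, 78°, lay about 3° too wide. At the saddle point C8 faces C1 and C3 faces C7. The torsion C8-N9-C4-C7 measures 180° at the saddle. Two distances give the contacts of the passage. Where C8 passes C1, H6···H1 closes to 1.89 Å at the saddle point. At the transition state, where C3 meets C7, N5···H2 is down to 2.36 Å. The frame around the axis supplies two further readings. N9-C4 comes to 1.47 Å in the transition structure, against 1.43 Å in the first minimum and 1.43 Å in the second minimum. The angle C8-N9-C4 stays at 127° throughout.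

The energies complete the profile. Barriers start from the starting form, as gas-phase electronic energy. The passage requires a climb of 25.1 kcal/mol to the saddle point. The path started from one initial conformer. The guess for the barrier, 10.5 kcal/mol, came out 14.6 kcal/mol too low. The potential aims to copy ωB97M-V with def2-TZVPD. The end minus the start comes to 0.0 kcal/mol, and the two count as level. Only this passage was computed, not the one that brings C8 past C7.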